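`C[C:7]#[N+:8][O-:4].O=C1CCC[CH:2]=[C:5]1Cl>>C[C:7]1=[N:8][O:4][C@H:2]2CCCC(=O)[C@@:5]12Cl`

`FC(F)(F)[C:7]#[N+:8][O-:4].O=C1CCC[CH:2]=[C:5]1Cl>>O=C1CCC[C@H:2]2[O:4][N:8]=[C:7](C(F)(F)F)[C@@:5]12Cl`

The two reactions shown share their class: either one, taken from left to right as drawn, is a 1,3-dipolar cycloaddition of a nitrile oxide to an alkene.

The one change between the two reactions is the group on C7: a methyl group in the methyl member, a trifluoromethyl group in the trifluoromethyl member. Each left-hand side holds two molecules. One is the nitrile oxide, in which C7 is triple-bonded to N8, N8 carries a formal positive charge, and O4, bonded to N8, carries a formal negative charge. The other, identical in both members, is a six-membered ring ketone with a double bond between C5 and C2; C5 carries a chlorine atom and stands next to the carbonyl carbon, and C2 carries a hydrogen atom. Each right-hand side holds a single molecule with no formal charges. Two bonds are new there: C7-C5 forms and O4-C2 forms. C5-C2 drops to a single bond, and C7-N8 is a double bond on the right-hand side. No bond between two labelled atoms is gone. The atoms C7, N8, O4, C2 and C5 make up a new ring of five atoms, which shares C5-C2 with the six-membered ring. The changed group sits directly on C7 on each side, an atom whose bonds change; on the right-hand side, C7 is the ring atom bonded to C5 and N8.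

The structures of reactants and products were optimised once, at B3LYP-D3(BJ)/def2-SVP, and both levels use them; lower means further towards the negative; at 1.0 kcal/mol or less apart, two reaction energies are too close to call; gas phase and electronic energy are common to the four reaction energies; either member's reaction energy is a difference between the separate, relaxed molecules of the two sides: right-hand side less left-hand side.

The reaction energies at B3LYP-D3(BJ)/def2-SVP are -38.3 kcal/mol (the methyl member) and -42.5 kcal/mol (the trifluoromethyl member), so that the trifluoromethyl member lies 4.2 kcal/mol lower.

The methyl member's reaction energy at B3LYP-D3(BJ)/def2-TZVP amounts to -32.5 kcal/mol, the trifluoromethyl member's to -35.7 kcal/mol; the trifluoromethyl member's reaction energy is the lower of the two, by 3.2 kcal/mol.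

Subtracting the methyl member's reaction energy from the trifluoromethyl member's gives the energy of a formal exchange: the trifluoromethyl member's reaction forwards, the methyl member's backwards.

From B3LYP-D3(BJ)/def2-SVP to B3LYP-D3(BJ)/def2-TZVP, +5.8 kcal/mol is the shift of the methyl member's reaction energy and +6.8 kcal/mol that of the trifluoromethyl member's; with its sign, the difference is -4.2 kcal/mol before and -3.2 kcal/mol after the change, 1.0 kcal/mol apart.

For 865 pairs from 961 reactions of the class, 0.5 kcal/mol is the median size of a difference's change, 4.4 kcal/mol that of a reaction energy's shift; in eight pairs out of ten the change is 0.9 kcal/mol or less; a lower member can be named at B3LYP-D3(BJ)/def2-SVP in 624 pairs: at B3LYP-D3(BJ)/def2-TZVP the same member is lower in 541, the other in none, and the call is too close in 83; this pair was itself counted.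

If a further pair from the class is to be judged, the difference at B3LYP-D3(BJ)/def2-SVP serves as the estimate at B3LYP-D3(BJ)/def2-TZVP, to within 0.9 kcal/mol eight times out of ten; in 541 of the 624 ranked pairs the lower member stays the same; single reaction energies are shifted at least twice as much, 4.4 kcal/mol against 0.5 kcal/mol in the median; what is measured is the change of level, not the error of either level.

In this pair the difference changes by 1.0 kcal/mol, outside the rule's 0.9 kcal/mol; and the trifluoromethyl member keeps the lower reaction energy from B3LYP-D3(BJ)/def2-SVP to B3LYP-D3(BJ)/def2-TZVP.

How often such an estimate holds was counted on some computed cases of the class; for further cases it may hold less often.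

On the same geometries the more reliable ωB97M-V/def2-TZVP gives reaction energies of -43.9 kcal/mol for the methyl member and -48.8 kcal/mol for the trifluoromethyl member.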